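I start with what sits on the reacting atoms in `CC[C:3](=O)[O:7]/[CH:9]=[N:5]/CC(C)C>>CC[C:3](=O)[N:5](CC(C)C)[CH:9]=[O:7]`. C3 carries an ethyl group and a carbonyl oxygen, and it is bonded to O7. O7 links it to C9, which bears one hydrogen and a double bond to N5. N5 carries an isobutyl group. On the right, N5 holds the acyl group, the isobutyl group and C9, and C9 is now a formyl carbon. So N5-C3 forms and O7-C3 breaks. C9-O7 rises to a double bond, and C9-N5 drops to a single bond.

As drawn, from left to right, this step is a Mumm rearrangement.

Now my questions. How high is the saddle point on this path? How far does that number move with the kind of energy? From which point do I count it?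

I fix the convention now: unless the sentence names something else, read every energy as electronic energy at ωB97M-V/def2-TZVP on geometries from B3LYP-D3(BJ)/def2-SVP in the gas phase and every barrier as measured from the reactant at its lowest located minimum. I begin with the bare electronic energy, and the saddle point stands at a barrier of 24.7 kcal/mol above the reactant at its lowest located minimum, in electronic energy at ωB97M-V/def2-TZVP//B3LYP-D3(BJ)/def2-SVP in the gas phase. Zero-point energy is next, and I get a barrier of 24.1 kcal/mol above the reactant at its lowest located minimum, in electronic energy with zero-point energy at ωB97M-V/def2-TZVP//B3LYP-D3(BJ)/def2-SVP in the gas phase. Enthalpy is the next kind, with a barrier of 23.7 kcal/mol above the reactant at its lowest located minimum, in enthalpy at ωB97M-V/def2-TZVP//B3LYP-D3(BJ)/def2-SVP in the gas phase. Then comes free energy, where I find a barrier of 25.1 kcal/mol above the reactant at its lowest located minimum, in free energy (harmonic, 1 atm) at ωB97M-V/def2-TZVP//B3LYP-D3(BJ)/def2-SVP in the gas phase.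

In the treatment after Grimme, each vibration's entropy lies between that of a harmonic oscillator and that of a free rotor, the softer the vibration the closer to the rotor, and zero-point energy and enthalpy stay harmonic. With that treatment I reach a barrier of 24.8 kcal/mol above the reactant at its lowest located minimum, in free energy (low modes after Grimme, 1 atm) at ωB97M-V/def2-TZVP//B3LYP-D3(BJ)/def2-SVP in the gas phase. Going from electronic energy to free energy (low modes after Grimme, 1 atm) at B3LYP-D3(BJ)/def2-SVP in the gas phase moves the barrier, counted from the reactant at its lowest located minimum, by 0.1 kcal/mol: the two values count as about the same.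

The standard state comes next. The harmonic treatment at the other standard state gives a barrier of 25.1 kcal/mol above the reactant at its lowest located minimum, in free energy (harmonic, 1 M) at ωB97M-V/def2-TZVP//B3LYP-D3(BJ)/def2-SVP in the gas phase. With the low modes handled after Grimme, that standard state gives a barrier of 24.8 kcal/mol above the reactant at its lowest located minimum, in free energy (low modes after Grimme, 1 M) at ωB97M-V/def2-TZVP//B3LYP-D3(BJ)/def2-SVP in the gas phase.

Now the zero. Every barrier so far counts from the reactant at its lowest located minimum. The path itself starts at a minimum of its own. From that starting point I read a barrier of 19.8 kcal/mol above the minimum at the reactant end of the path, in electronic energy at ωB97M-V/def2-TZVP//B3LYP-D3(BJ)/def2-SVP in the gas phase.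

Where does the step lead? It ends with a reaction energy of -18.9 kcal/mol between the minima at the two ends of the path, in electronic energy at ωB97M-V/def2-TZVP//B3LYP-D3(BJ)/def2-SVP in the gas phase. I also note a reaction energy of -21.0 kcal/mol between the minima at the two ends of the path, in electronic energy at B3LYP-D3(BJ)/def2-SVP in the gas phase.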